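`O=[C:3]1[CH:13]=[C:8](O)[CH2:9]1>>O=[C:3]=[CH:13][C:8](O)=[CH2:9]` is the first reaction, and `[CH2:2]=[CH2:12].C[C-:7]=[N+:11]=[O:4]>>C[C:7]1=[N:11][O:4][CH2:12][CH2:2]1` is the second reaction. Does the opening of the four-membered ring in the first reaction or the closing of the five-membered ring in the second reaction have the higher barrier, counted in electronic energy and counted in free energy?

A sceptic takes nothing from a name and reads the atoms one at a time. Begin with the first reaction and its left-hand side. The molecule there is a ring of four carbons: C3, C13, C8 and C9. C3 carries a doubly bonded oxygen, a carbonyl group. C13 bears one hydrogen and is joined by a double bond to C8. C8 carries a hydroxyl group. C9 is a methylene group, and it links C8 to C3 through single bonds.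

Now the right-hand side of the same drawing. The ring is gone, and an open chain runs from the oxygen through C3, C13 and C8 to C9. C9-C3 breaks, and it is the one bond in the drawing that does. No new bond joins two atoms that were apart. C9-C8 rises to a double bond, C8-C13 drops to a single bond, and C3-C13 rises to a double bond. C3 now stands between two double bonds, one to its oxygen and one to C13: that is a ketene unit. The hydroxyl group is still on C8, and C9 has become the methylene end of the chain, bonded to C8 alone among the carbons. The drawing has two double bonds on the left and three on the right. Check the books: four carbons, two oxygens and four hydrogens stand on each side. At the transition state the reacting atoms form a ring of four atoms.

Turn to the second reaction. Its left-hand side holds two molecules. One is ethene: C2 and C12, each a methylene group, joined by a double bond. The other is a short chain: a methyl group on C7, then N11, then O4. C7 bears a formal negative charge and N11 a formal positive charge, and the chain is drawn with double bonds from C7 to N11 and from N11 to O4.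

The right-hand side holds one molecule with a five-membered ring, which runs from C7 through N11, O4, C12 and C2 and back to C7. C2-C7 forms and C12-O4 forms: two bonds form, and none breaks. C12-C2 drops to a single bond and O4-N11 drops to a single bond. The link between C7 and N11 is drawn double on both sides of the arrow, and the methyl group is still on C7. What is there at the end that was not there at the start is the ring itself, with oxygen bonded to a carbon of the former ethene. The drawing has three double bonds on the left and one on the right. Recount the atoms here too: four carbons, one nitrogen and one oxygen stand on each side. At the transition state the reacting atoms form a ring of five atoms.

Lay the two drawings next to each other. They are alike in some plain ways: each right-hand side is one molecule, each keeps every atom of its left-hand side with nothing given off, and in each the reacting atoms form a ring at the transition state. The contrasts are plain as well. The first reaction opens a ring, and the second reaction closes one. The first has carbon alone among its reacting atoms, while the second has carbon, nitrogen and oxygen. The first carries no formal charge on either side, while the second has two formal charges on its left-hand side and none on its right. The first loses a ring bond and gains a double bond, and the second gains two bonds and loses two double bonds. Those are only the contrasts a reader sees at once, and the drawings hold others.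

Count the molecules on each left-hand side and check the atoms at the bond changes: two molecules go into the second reaction, one into the first reaction; in neither is a hydrogen among the atoms whose bonds form or break.

The first reaction's barriers are counted from the minimum at the reactant end of the path, the second's from the separated molecules; all stand at ωB97M-V/def2-TZVP on geometries from B3LYP-D3(BJ)/def2-SVP in the gas phase. Temperature 298.15 K; zero-point and thermal terms from a frequency calculation at B3LYP-D3(BJ)/def2-SVP.

For the first reaction, in kcal/mol: 24.2 in electronic energy, 22.6 with zero-point energy, 22.6 as an enthalpy, 22.6 as a free energy (harmonic, 1 atm), 22.6 as a free energy (low modes after Grimme, 1 M).

For the second reaction, in kcal/mol: 13.7 in electronic energy, 15.0 with zero-point energy, 14.1 as an enthalpy, 24.6 as a free energy (harmonic, 1 atm), 22.9 as a free energy (low modes after Grimme, 1 M).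

The left-hand sides of the two drawings hold one molecule and two molecules.

From 1 atm to 1 M: the second reaction's free-energy barrier, in which two molecules become one saddle point, falls by 1.9 kcal/mol at 298.15 K (RT ln 24.46); the first reaction's, in which one species goes in, stays as it is. Apart from the standard state, the last step moves the first reaction's barrier by 0.0 and the second's by +0.2 kcal/mol: the low modes' treatment after Grimme.

Back to the opening of the four-membered ring and the closing of the five-membered one: the first reaction's barrier is the higher by 10.5 kcal/mol in electronic energy; in free energy (low modes after Grimme, 1 M) no more than 1.0 kcal/mol lies between the two.

Set the open chain with its ketene unit beside the closed ring of the two joined partners once again.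

The gap between the two barriers, the first reaction's less the second's, is +10.5 kcal/mol in electronic energy and -0.3 kcal/mol in free energy (low modes after Grimme, 1 M): a change by -10.8 kcal/mol, made up of -2.9 from zero-point energy, +0.9 from the step to enthalpy, -10.5 from the step to free energy and +1.7 kcal/mol from the last step.

No step moves the gap as far as the step to free energy; the parts of the step to free energy and of the last step have opposite signs.

With one molecule on the left of the ring opening and two on the left of the ring closure, going from enthalpy to free energy (harmonic, 1 atm) moves the second reaction's barrier by +10.5 and the first reaction's by 0.0 kcal/mol: the second reaction's step is the higher by 10.5 kcal/mol.

One molecule enters the breaking of C9-C3 and is still one structure at its saddle point. The first reaction's step from enthalpy to free energy (harmonic, 1 atm), 0.0 kcal/mol, by its parts: 0.0 from translation, 0.0 from rotation, 0.0 kcal/mol from vibrations.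

Two molecules are one structure at their saddle point, where C2-C7 and C12-O4 form. Of the second reaction's step of +10.5 kcal/mol from enthalpy to free energy (harmonic, 1 atm), translation gives +10.3, rotation +2.8, the vibrations -2.6 kcal/mol.

For the lone four-membered ring and for the ethene with its partner, side by side, translation and rotation, the motion of whole molecules, move the second reaction's barrier by +13.1 and the first reaction's by 0.0 kcal/mol: in the second reaction the vibrations give back a part of what the lost motion costs.

Our pair has one molecule on one left-hand side and two on the other: the step from enthalpy to free energy is the higher for the reaction from two molecules, as in 100 of 100 pairs of this kind.

Two molecules that move and turn freely become one structure at the saddle point; motions of whole molecules become vibrations, entropy is lost, and at 298.15 K that loss raises the free-energy barrier.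

Taking the ring opening and then the ring closure each on its own, the largest single step in size is the step from electronic energy to electronic energy with zero-point energy in the first reaction, -1.6 kcal/mol, and the step from enthalpy to free energy (harmonic, 1 atm) in the second, +10.5 kcal/mol.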